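A: Begin with what the forecaster could see. It had the reactant `C/N=[C:8](/C)[CH2:9]/[C:5](N)=[CH:3]\O` and the product `C/N=[C:8](/C)[CH:3](O)[C:5](N)=[CH2:9]`, the list of bonds that change, and the method. It had no energy, no length and no bond order from any calculation.

B: Then read me the structures as anyone can.

A: C8 is the imine carbon. It carries a methyl group and the doubly bonded nitrogen, and in the reactant it hangs on the methylene carbon C9. C9 is joined to C5, which bears the amino group, and C5 is doubly bonded to C3, which bears the hydroxyl group.

B: And in the product?

A: C9-C8 breaks and C8-C3 forms. C9-C5 rises to a double bond, and C5-C3 drops to a single bond. The imine carbon moves from one end of the chain C9, C5, C3 to the other end, and nothing else is redrawn.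

B: What about the atoms that take part at the saddle point?

A: C8, C9, C5 and C3 make a ring of four atoms at the transition state.

B: How did the forecaster get from there to a barrier?

A: The forecaster reasoned that a thermal shift of a carbon group across three atoms is awkward by orbital symmetry, so it expected a costly passage. It then argued that the amino and hydroxyl groups should make the three-carbon chain a strong donor. The forecaster pictured C8 leaving as a partly cationic fragment, and it thought that the imine nitrogen would steady that charge. Charge separation of this sort should, in the forecaster's view, bring the cost below that of an all-hydrocarbon case.

B: And where on the path did it put the saddle point?

A: The forecaster judged that the groups exchanged on the two sides should roughly balance. A nearly thermoneutral step would then have its transition state in the middle.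

B: The two partial bonds?

A: Both were expected to be long, given the charge-separated arrangement the forecaster assumed. It guessed that the forming bond would be slightly the longer of the two, since the old bond should hang on more tightly.

B: Now the calculation. Geometry before energy, please.

A: For the forming bond, the optimised saddle point has C8-C3 at 2.18 Å at the transition state. The forecast of 2.20 Å for C8-C3 came out 0.02 Å too long, which counts as a hit.

B: The other partial bond?

A: The same structure shows C9-C8 at 2.14 Å. On that distance, the forecast of 2.10 Å for C9-C8 came out 0.04 Å too short, which counts as a hit.

B: Lengths are one measure of how far the bonds have come. Is there another?

A: Bond orders. A word on definitions: the bond orders are of Wiberg's kind, in the IAO basis and the charges are IAO charges, at B3LYP-D3(BJ)/def2-SVP. By that measure C8-C3 stands at 35% of its change in bond order at the transition state, and C9-C8 stands at 64% of its change in bond order.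

B: And over both bonds?

A: On average the two forming and breaking bonds stand at 50% of their change in bond order. That brings us to the place of the saddle point along the path: the blind forecast that the transition state would be central holds: the saddle point is central.

B: The energies remain. What is the convention?

A: Here what follows is electronic energy at ωB97M-V/def2-TZVP on geometries from B3LYP-D3(BJ)/def2-SVP in the gas phase wherever nothing else is named, with each barrier counted from the minimum at the reactant end of the path. The two ends of the path are separated by a reaction energy of -0.4 kcal/mol in electronic energy between the minima at the two ends of the path at ωB97M-V/def2-TZVP//B3LYP-D3(BJ)/def2-SVP in the gas phase.

B: How high is the climb between them?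

A: The calculation finds a barrier in electronic energy above the minimum at the reactant end of the path at ωB97M-V/def2-TZVP//B3LYP-D3(BJ)/def2-SVP in the gas phase that comes to 77.7 kcal/mol. The blind forecast of 39.0 kcal/mol for the barrier in electronic energy above the minimum at the reactant end of the path at ωB97M-V/def2-TZVP//B3LYP-D3(BJ)/def2-SVP in the gas phase came out 38.7 kcal/mol too low.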